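A: Both paths leave from one molecule, `F[C:9]1=[CH:7][C@@H:8](c2ccccc2)[N:1]=[N:3][CH2:2]1`, a six-membered ring.

B: Read the ring for me, atom by atom.

A: C9 carries the fluorine and a double bond to C7, and C7 carries one hydrogen. C8 carries the phenyl group and is bonded to C7 and N1. N1 is double-bonded to N3. N3 is joined to the methylene carbon C2, and C2 closes the ring at C9.

B: What has to change?

A: C8-N1 and C2-N3 break in the same step, N1-N3 rises to a triple bond, and the two ring nitrogens leave as a molecule of nitrogen. In the carbon chain left behind, C8-C7 rises to a double bond, C9-C2 rises to a double bond, and C7-C9 drops to a single bond. The phenyl group stays on C8 and the fluorine stays on C9.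

B: That is one list of bonds. Where is the fork?

A: In the arrangement about C8-C7. One path ends in the E-alkene, `F[C:9]1=[CH:7][C@@H:8](c2ccccc2)[N:1]=[N:3][CH2:2]1>>F[C:9](/[CH:7]=[CH:8]/c1ccccc1)=[CH2:2].[N:1]#[N:3]`. The other ends in the Z-alkene, `F[C:9]1=[CH:7][C@@H:8](c2ccccc2)[N:1]=[N:3][CH2:2]1>>F[C:9](/[CH:7]=[CH:8]\c1ccccc1)=[CH2:2].[N:1]#[N:3]`.

B: Then the open questions are these. Where on its path does each transition state stand? How far has each breaking bond come there? Which path shows the smaller barrier, and by how much? Do the charges at the transition state part the two paths? Do the reaction energies part them?

A: Start with the bonds. For what follows, charges are IAO charges and bond orders are Wiberg bond orders in the IAO basis, at B3LYP-D3(BJ)/def2-SVP. In the calculation, the transition state is early in both paths.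

B: How far has the bond to the methylene carbon come on each path?

A: C2-N3 has covered 28% of the way to its product bond order at the E-alkene transition state, and C2-N3 has covered 33% of the way to its product bond order at the Z-alkene transition state.

B: Now the heights of the two saddle points.

A: Energies are given in electronic energy at ωB97M-V/def2-TZVP//B3LYP-D3(BJ)/def2-SVP in the gas phase, unless something else is named, and a barrier is counted from the reactant at its lowest located minimum. Both paths start from the same reactant, and going from the E-alkene path to the Z-alkene path raises the barrier in electronic energy above the reactant at its lowest located minimum at ωB97M-V/def2-TZVP//B3LYP-D3(BJ)/def2-SVP in the gas phase by 2.9 kcal/mol, from 10.1 kcal/mol to 13.0 kcal/mol.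

B: What is the verdict between the two?

A: The E-alkene path is favoured over the Z-alkene path, of the paths computed.

B: What sets the two transition states apart? Take the other breaking bond and the charges on the four reacting atoms.

A: The two paths are about the same in the share of its change in bond order that C8-N1 has made, the charge on C8, the charge on C2, the charge on N3 and the charge on N1, all at the transition state.

B: And at the far end of each path, with the products apart?

A: Each path ends in nitrogen plus its own diene, and the reaction energy in electronic energy between the separate, relaxed molecules of the two sides at ωB97M-V/def2-TZVP//B3LYP-D3(BJ)/def2-SVP in the gas phase on the Z-alkene path, -37.6 kcal/mol, is higher than that on the E-alkene path, -42.8 kcal/mol.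

B: And the same pair of barriers from the method that gave the geometries?

A: There, the barrier in electronic energy above the reactant at its lowest located minimum at B3LYP-D3(BJ)/def2-SVP in the gas phase on the Z-alkene path, 9.1 kcal/mol, is higher than that on the E-alkene path, 7.2 kcal/mol.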